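`CC(C)(C)c1ccc[c:2]([O:4][C:7](C)=[S:6])c1>>CC(C)(C)c1ccc[c:2]([S:6][C:7](C)=[O:4])c1`

`CC(=O)N(C)c1ccc[c:2]([O:4][C:7](C)=[S:6])c1>>CC(=O)N(C)c1ccc[c:2]([S:6][C:7](C)=[O:4])c1`

As drawn, from left to right, either reaction is a 1,3 shift of an aryl group from oxygen to sulfur in O-aryl thiono compounds.

What stays the same in both: the reacting core. Ring carbon C2 carries O4, O4 is bonded to C7, and C7 carries a methyl group and is double-bonded to S6. Each reactant is a thiono ester, with oxygen as the link to the benzene ring. The atoms to watch are C2, O4, C7 and S6. In both reactions C2-S6 forms and C2-O4 breaks. As drawn, O4-C7 rises to a double bond and C7-S6 drops to a single bond. C7 keeps its methyl group and stays bonded to both O4 and S6.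

The one thing that differs is a ring substituent. In the tert-butyl member, a quaternary carbon bearing three methyl groups is attached to the ring. In the acetyl(methyl)amino member, a ring-bound nitrogen bears a methyl group and an acetyl group, which makes it an amide nitrogen. Either group stands meta to C2, with one unsubstituted ring carbon between its ring carbon and C2. It therefore sits further off: neither on an atom that gains or loses a bond, nor next to one. The substituent is untouched by the drawn changes.

Each product is a thioester: S6 is now on C2, and C7 carries the methyl group and is double-bonded to O4. The tert-butyl member and the acetyl(methyl)amino member each keep their group in its meta position.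

The energies at both levels rest on the geometries optimised at B3LYP-D3(BJ)/def2-SVP; a barrier means, for both members, the height above the reactant at its lowest located minimum; electronic energy and the gas phase apply to every barrier here; a gap is called only where it is larger than 1.0 kcal/mol.

At B3LYP-D3(BJ)/def2-SVP, the tert-butyl member has a barrier of 42.2 kcal/mol and the acetyl(methyl)amino member one of 41.1 kcal/mol: the two lie 1.1 kcal/mol apart, and the acetyl(methyl)amino member has the lower barrier.

At B3LYP-D3(BJ)/def2-TZVP the barrier is 40.1 kcal/mol for the tert-butyl member and 39.1 kcal/mol for the acetyl(methyl)amino member; the gap, 1.0 kcal/mol, is too close to call.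

The change from B3LYP-D3(BJ)/def2-SVP to B3LYP-D3(BJ)/def2-TZVP moves the tert-butyl member's barrier by -2.1 kcal/mol and the acetyl(methyl)amino member's by -2.0 kcal/mol; taken as the acetyl(methyl)amino member's barrier less the tert-butyl member's, the gap is -1.1 kcal/mol at B3LYP-D3(BJ)/def2-SVP and -1.0 kcal/mol at B3LYP-D3(BJ)/def2-TZVP, a move of 0.1 kcal/mol.

With 160 pairs of 145 reactions of this class counted, a single barrier moves by a median of 2.2 kcal/mol, the gap of a pair by a median of 0.1 kcal/mol, signs left aside; eight of ten gaps stay within 0.3 kcal/mol; the order that is called at B3LYP-D3(BJ)/def2-SVP, in 41 pairs, stands at B3LYP-D3(BJ)/def2-TZVP in 37, is turned round in none and is too close to call in 4; this pair is one of those counted.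

For a further pair of this class, the gap at B3LYP-D3(BJ)/def2-TZVP is estimated as the gap at B3LYP-D3(BJ)/def2-SVP, plus or minus 0.3 kcal/mol in eight cases of ten; the barriers themselves move at least twice as far: 2.2 kcal/mol in the median against 0.1 kcal/mol; none of these numbers says how accurate either level is.

This pair's gap moves by 0.1 kcal/mol, within the allowance of 0.3 kcal/mol; the order of the two is called at B3LYP-D3(BJ)/def2-SVP and too close to call at B3LYP-D3(BJ)/def2-TZVP.

How often such an estimate holds was counted on some computed cases of the class; for further cases it may hold less often.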